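The forecaster could see the drawn structures and the list of changing bonds, and it could see no number of the calculation: no energy, no length, no charge. The drawn reaction is `C[CH2:2]C.[H]/N=[c:4]1\[n:1][c:5]1C>>C[CH:5]([N:1]=[C:4]=N)[CH:2](C)C`. Two molecules meet here. Partner A is `C[CH2:2]C`, which bears C2 and H2, and partner B is `[H]/N=[c:4]1\[n:1][c:5]1C`, which bears N1, C4 and C5.

What can be read off these drawings? Partner A is a plain chain of three carbons, and C2 is its middle carbon, with two methyl groups on it. H2 is one of the two hydrogens on C2. Partner B is a three-membered ring of N1, C4 and C5. C5 carries a methyl group, and C4 carries an exocyclic imine group. Two bonds form, C5-H2 and C5-C2, and two break, C2-H2 and C5-C4. C5-N1 drops to a single bond and N1-C4 rises to a double bond. The ring is open in the drawn product, and a cumulated carbodiimide unit ends the chain.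

What should such a step cost? The forecaster pictured a concerted insertion of C5 into C2-H2 coupled to the opening of the ring. It reasoned that the opening of the ring and the new carbodiimide would drive the step strongly downhill. It argued that a ring bond and an unactivated bond to hydrogen would both have to stretch before the new bonds repaid the cost. It also thought that the nitrogen next to C5 would temper the reactivity of a carbene-like center there. The forecaster guessed its figure for the barrier from that balance.

Where should the atoms stand at the top of the climb? The forecaster reasoned that carbene-type insertions would be asynchronous. It expected the hydrogen to transfer ahead of the carbon-carbon bond. One would then expect a short distance for the new bond to hydrogen and a long distance for the new carbon-carbon bond. It thought that the two methyl groups on C2 would keep C2 away from C5. The forecaster concluded that the transition state would be early because the step should be strongly downhill and the heavy-atom bond should be barely formed.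

How high is the barrier? Energies are given in electronic energy at M06-2X/def2-TZVP//B3LYP-D3(BJ)/def2-SVP in the gas phase, unless something else is named, and a barrier is counted from the separated molecules. With the saddle point and the minima on both sides kept as optimised at B3LYP-D3(BJ)/def2-SVP, the barrier in electronic energy above the separated molecules in the gas phase comes to 51.1 kcal/mol at B3LYP-D3(BJ)/def2-SVP, 56.7 kcal/mol at ωB97M-V/def2-TZVP and 56.0 kcal/mol at M06-2X/def2-TZVP. The blind forecast of 22.0 kcal/mol for the barrier in electronic energy above the separated molecules at M06-2X/def2-TZVP//B3LYP-D3(BJ)/def2-SVP in the gas phase was 34.0 kcal/mol too low.

What does each partner pay for that climb? The electronic distortion energy of partner A at B3LYP-D3(BJ)/def2-SVP in the gas phase, 47.4 kcal/mol, and that of partner B, 47.7 kcal/mol, are about the same. Set against this cost stands an electronic interaction energy of -43.9 kcal/mol between the two distorted partners at the transition state at B3LYP-D3(BJ)/def2-SVP in the gas phase.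

Now the geometry. For the new bond to hydrogen, the optimised path has C5-H2 at 1.10 Å at the product end of the path and C5-H2 at 1.15 Å at the transition state. The forecast of 1.35 Å for C5-H2 was 0.20 Å too long.

The new carbon-carbon bond comes out with C5-C2 at 1.55 Å at the product end of the path and C5-C2 at 2.20 Å at the transition state. The forecast of 2.35 Å for C5-C2 was 0.15 Å too long, which counts as a hit.

What of the two bonds that break? The old bond to hydrogen shows C2-H2 at 1.11 Å at the reactant end of the path and C2-H2 at 1.59 Å at the transition state. The ring bond shows C5-C4 at 1.40 Å at the reactant end of the path and C5-C4 at 1.48 Å at the transition state.

Which way does charge go? The charges are IAO charges and the bond orders are of Wiberg's kind, in the IAO basis, at B3LYP-D3(BJ)/def2-SVP. In the calculation, partner A has given up 0.47 e of charge at the transition state. The atom C2 carries -0.22 e on C2 at the reactant end of the path and 0.00 e on C2 at the transition state. Its new neighbour C5 carries 0.19 e on C5 at the reactant end of the path and -0.01 e on C5 at the transition state.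

What do the frontier orbitals of the separate molecules look like? Partner A has the HOMO of partner A at -8.9 eV at B3LYP-D3(BJ)/def2-SVP and the LUMO of partner A at 1.6 eV at B3LYP-D3(BJ)/def2-SVP. Partner B has the HOMO of partner B at -6.7 eV at B3LYP-D3(BJ)/def2-SVP and the LUMO of partner B at -1.2 eV at B3LYP-D3(BJ)/def2-SVP. Across the pair, the gap from the HOMO of partner A to the LUMO of partner B at B3LYP-D3(BJ)/def2-SVP, 7.6 eV, is smaller than the gap from the HOMO of partner B to the LUMO of partner A at B3LYP-D3(BJ)/def2-SVP, 8.3 eV.

How far has each bond come? The two bonds to hydrogen stand at a C5-H2 bond order of 0.69 at the transition state and a C2-H2 bond order of 0.22. The two carbon-carbon bonds stand at a C5-C2 bond order of 0.26 and a C5-C4 bond order of 0.84. The ring bonds to nitrogen stand at a C5-N1 bond order of 0.98 and an N1-C4 bond order of 1.35. C5-H2 has covered 74% of the way to its product bond order, and C2-H2 has covered 77% of the way to its product bond order. C5-C2 has covered 27% of the way to its product bond order, and C5-C4 has covered 21% of the way to its product bond order. The four forming and breaking bonds have made 50% of their change in bond order on average. The blind forecast that the transition state would be early does not hold: this is a central transition state.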